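Which groups sit on the reacting atoms? In `O=[N+]([O-])/[CH:1]=[CH:6]/[CH:7]=[CH2:2].Brc1ccc(C[CH:8]=[O:3])cc1>>O=[N+]([O-])[C@H:1]1[CH:6]=[CH:7][CH2:2][C@@H:8](Cc2ccc(Br)cc2)[O:3]1`, a nitro group stands directly on C1, at one end of a chain of four carbons, and the other end, C2, is a plain methylene end. On the other molecule the reacting atoms are the aldehyde carbon C8 and its oxygen O3, and C8 carries a methylene that links it to a para-bromophenyl ring.

From the drawing, two bonds form: C2-C8 and C1-O3. They close a six-membered ring of O3 and five carbons, with the nitro group on C1 and the bromobenzyl group on C8, one on each side of the ring oxygen. C8-O3 drops to a single bond, and so do C6-C1 and C2-C7, while C7-C6 rises to a double bond.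

The step drawn here, read from left to right, is a hetero-Diels-Alder reaction of a diene with a heterodienophile.

The saddle point and the minima on both sides were optimised at B3LYP-D3(BJ)/def2-SVP in the gas phase. At that saddle point the reacting atoms form a ring of six atoms, and its shape is endo.

When I read a barrier in a paper, I look for the level named beside it. How high is the barrier for this step at each level on hand? How far apart do those numbers lie? And what does the reaction energy come to at the same levels?

Unless something else is named, an energy here is an electronic energy at B3LYP-D3(BJ)/def2-SVP in the gas phase and a barrier is counted from the separated molecules. For the structures as optimised, the calculation has an 18.5 kcal/mol barrier in electronic energy above the separated molecules at B3LYP-D3(BJ)/def2-SVP in the gas phase. A single point on the same structures with a different basis set comes to a 23.8 kcal/mol barrier in electronic energy above the separated molecules at B3LYP-D3(BJ)/def2-TZVP//B3LYP-D3(BJ)/def2-SVP in the gas phase. A second single point, with a different functional on that basis set, comes to a 26.5 kcal/mol barrier in electronic energy above the separated molecules at ωB97X-D/def2-TZVP//B3LYP-D3(BJ)/def2-SVP in the gas phase.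

Now the product side of the step. The optimised structures give a reaction energy of -29.4 kcal/mol in electronic energy between the separate, relaxed molecules of the two sides at B3LYP-D3(BJ)/def2-SVP in the gas phase. The first single point yields a reaction energy of -21.5 kcal/mol in electronic energy between the separate, relaxed molecules of the two sides at B3LYP-D3(BJ)/def2-TZVP//B3LYP-D3(BJ)/def2-SVP in the gas phase. The second yields a reaction energy of -28.6 kcal/mol in electronic energy between the separate, relaxed molecules of the two sides at ωB97X-D/def2-TZVP//B3LYP-D3(BJ)/def2-SVP in the gas phase.

Back to the barrier, and to the distance between each single point and the level where the structures were found. For the first single point, from B3LYP-D3(BJ)/def2-SVP to B3LYP-D3(BJ)/def2-TZVP//B3LYP-D3(BJ)/def2-SVP the barrier, counted from the separated molecules, rises by 5.3 kcal/mol; both barriers are in electronic energy in the gas phase. For the second, from B3LYP-D3(BJ)/def2-SVP to ωB97X-D/def2-TZVP//B3LYP-D3(BJ)/def2-SVP the barrier, counted from the separated molecules, rises by 8.0 kcal/mol; both barriers are in electronic energy in the gas phase.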